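In `C[C@@H](C=O)[O:12][CH2:9][CH3:5]>>C[C@@H](C=O)[O+:12]=[CH-:9].[CH4:5]` four atoms take part in the bond changes. C9 is the methylene carbon of an ethyl group, C5 is the methyl carbon at the end of that group, H9 is one of the two hydrogens on C9, and O12 is the ether oxygen to which C9 is attached. The other side of O12 holds a stereocentre that bears a methyl group and an aldehyde group; this part of the molecule is drawn the same on both sides of the arrow. In `N[c:8]1[o:3][n:4][cH:6][cH:7]1>>N[CH:8]=[C:7]=[CH:6][N:4]=[O:3]` six atoms take part in the bond changes. The reactant is an isoxazole with an amino group, a five-membered ring in which an oxygen and a nitrogen are neighbours. O3 and N4 are that ring oxygen and ring nitrogen, C6 is the ring carbon next to N4 and bears a hydrogen, C7 is the ring carbon between C6 and C8, H7 is the hydrogen on C7, and C8 is the ring carbon that bears the amino group and is bonded to O3.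

The first reaction takes the ethyl group apart. C5-C9 breaks. C9-H9 breaks, and C5-H9 forms, which puts H9 on the departing methyl carbon and makes methane. C9-O12 rises to a double bond. What remains of the ethyl group is C9 with one hydrogen, drawn with a formal negative charge beside a formal positive charge on O12. At the transition state three of the four named atoms form a ring, and one bond that changes lies outside it.

The second reaction opens the ring. C8-O3 breaks. C7-H7 breaks, and C8-H7 forms, which moves H7 to the neighbouring carbon. The product is an open chain: C8 keeps its amino group and now bears the former H7, C7 has no hydrogen and is drawn with a double bond to each of its two carbon neighbours, C6 keeps its hydrogen and is singly bonded to N4, and N4 and O3 make up a nitroso group at the chain end. No formal charge is drawn on any atom of this product.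

Read side by side, the drawings share a motif: in each, a hydrogen leaves one carbon for the carbon next to it, and the carbon that receives it gives up a bond to a heavy atom. In the first reaction that bond is the one between the two carbons themselves, and the receiving carbon leaves as methane. In the second reaction it is a ring bond to oxygen, and all atoms remain in one chain. The first reactant is an open-chain ether with an aldehyde group and a stereocentre; the second reactant is a ring that contains nitrogen and bears an amino group. The fragment left beside methane in the first reaction is drawn with a pair of formal charges. The second reaction redraws the bonds all round the former ring, whereas the first reaction leaves everything beyond the ether oxygen untouched.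

In the count of molecules and the part played by hydrogen, the first reaction's one reactant molecule ends as two molecules, the second reaction's stays one; in both a hydrogen is among the atoms whose bonds form or break. How high is each barrier, and how does it read in each kind of energy?

All barriers here stand at ωB97M-V/def2-TZVP on geometries from B3LYP-D3(BJ)/def2-SVP in the gas phase; each barrier is counted from the minimum at the reactant end of the path. Temperature 298.15 K; zero-point and thermal terms from the frequencies at B3LYP-D3(BJ)/def2-SVP. The first reaction's barrier in kcal/mol: electronic energy 87.5; with zero-point energy 82.3; enthalpy 82.8; free energy (harmonic, 1 atm) 81.1; free energy (low modes after Grimme, 1 M) 81.5. From electronic energy to free energy, the second reaction's barrier in kcal/mol reads 82.7, 79.9 (zero-point energy added), 79.8 (enthalpy), 79.9 (free energy, harmonic, 1 atm), 80.0 (free energy, low modes after Grimme, 1 M).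

What does the zero-point energy do to each barrier? In the calculation adding zero-point energy moves the first reaction's barrier by -5.2 kcal/mol and the second reaction's by -2.8 kcal/mol: the first reaction's step is the lower by 2.4 kcal/mol. And the step that leads on from the enthalpy? From enthalpy to free energy (harmonic, 1 atm) the second reaction's barrier shifts by +0.1 kcal/mol and the first reaction's by -1.7 kcal/mol; 1.8 kcal/mol lies between the two steps, and the higher one is the second reaction's. Where do the two zero-point steps stand among other computed reactions of their own kind? Among the 1,588 computed reactions in which one molecule ends as more the zero-point step has a median of -4.2 kcal/mol and its first and last tenth at -6.1 kcal/mol and -2.3 kcal/mol: the first reaction's, -5.2 kcal/mol, lies between these two tenths. Among the 5,363 computed reactions in which one molecule stays one the zero-point step has a median of -2.2 kcal/mol and its first and last tenth at -3.9 kcal/mol and -0.9 kcal/mol: the second reaction's, -2.8 kcal/mol, lies between these two tenths. What does the change of standard state do to the two free-energy barriers? Moving the standard state from 1 atm to 1 M leaves both free-energy barriers as they are: in each reaction one species goes in and one saddle point comes out. Which barrier stands above the other, and by what gap in each kind of energy? According to the computed values, the first reaction's barrier is the higher in both: by 4.8 kcal/mol in electronic energy and by 1.5 kcal/mol in free energy (low modes after Grimme, 1 M), a gap narrower by 3.3 kcal/mol. For this pair the zero-point step is the lower for the reaction whose molecule ends as more, as in 73 of 100 pairs of this kind.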